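Which bonds have to be made and broken to cross the arrow in `CC[C:2](C)=[N+:4]=[N-:3].COC(=O)[CH:5]=[CH2:9]>>CC[C@@:2]1(C)[N:4]=[N:3][C@@H:5](C(=O)OC)[CH2:9]1`? The step drawn here, read from left to right, is a 1,3-dipolar cycloaddition of a diazo compound to an alkene.

What does each molecule bring? The diazo compound `CC[C:2](C)=[N+:4]=[N-:3]` has a chain of three reacting atoms. C2 carries a methyl group and an ethyl group and is doubly bonded to N4. N4 bears the formal positive charge and is doubly bonded to the terminal N3, which bears the formal negative charge. The alkene `[CH2:9]=[CH:5]C(=O)OC` has a double bond between C5 and C9. C5 carries one hydrogen and the methyl ester group, and C9 is the methylene end.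

Which bonds are new? Two bonds form. C2-C9 joins the substituted carbon of the diazo compound to the methylene end of the alkene. N3-C5 joins the terminal nitrogen to the alkene carbon that carries the ester group.

What happens to the bonds already there? C2-N4 drops to a single bond, and C9-C5 drops to a single bond. N4-N3 is drawn as a double bond on both sides of the arrow. The drawing shows no atom or group leaving: every atom of both molecules stands in the product.

What is new in the product? A five-membered ring of C2, C9, C5, N3 and N4 has closed, and the formal charges are gone. C2 now bears its methyl and ethyl groups, N4 and C9. C5 bears its hydrogen, the ester group, N3 and C9. Each of these two carbons is drawn with a defined configuration.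

Geometries from B3LYP-D3(BJ)/def2-SVP; on them electronic energies in the gas phase, barriers from the complex of the two partners. A complex of the two molecules lies 8.2 kcal/mol below them at B3LYP-D3(BJ)/def2-SVP, and the saddle point 0.6 kcal/mol below them: counted from the separated molecules the barrier would be negative, so the barriers here count from the complex. The depth of the complex is no sharp number here: in a double-zeta basis close partners borrow each other's basis functions, and that lowers both the complex and the transition state by a few kcal/mol against the separated molecules. At B3LYP-D3(BJ)/def2-SVP this step's barrier is 7.6 kcal/mol, at B3LYP-D3(BJ)/def2-TZVP 8.2 kcal/mol: a move by +0.6 kcal/mol. Its class, 674 steps computed alike, has a median of +1.0 kcal/mol for that change, with eight of ten from +0.4 kcal/mol to +1.7 kcal/mol: this step lies inside that span. In eight of ten or more of these steps the class's median, added to the barrier at B3LYP-D3(BJ)/def2-SVP, gave the barrier at B3LYP-D3(BJ)/def2-TZVP to within 0.7 kcal/mol: on a next step of the class computed alike allow for that much. This step's own sum, 8.6 kcal/mol, misses its barrier at B3LYP-D3(BJ)/def2-TZVP by 0.4 kcal/mol: within the allowance; without the median added the miss is 0.6 kcal/mol; this step is itself among the 674 steps counted.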